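Student: When these two molecules close up into a ring, where on the way does the top of the hill lie, and how do the two new bonds look there?

Let us begin with what the drawings show. One partner is `CC(=O)[C:6]#[N+:7][O-:5]`. Its reacting atoms are the chain C6, N7, O5: C6 is drawn with a triple bond to N7, N7 carries a formal positive charge, and O5 at the end carries a formal negative charge. On the other side of C6 sits an acetyl group, a carbonyl carbon with a methyl group on it. The other partner is `COC[C:1]#[CH:2]`. Here C1 and C2 are joined by a triple bond; C2 is the end of the chain and bears only a hydrogen, while C1 bears a methylene group that leads on to a methoxy group.

The product is `COC[c:1]1[c:6](C(C)=O)[n:7][o:5][cH:2]1`. Reading round its ring gives C1, C6, N7, O5, C2 and back to C1, so the ring has five members. C6-C1 forms and O5-C2 forms; these are the two new bonds. The carbon that bears the acetyl group is thus joined to the carbon that bears the methoxymethyl group, and the oxygen is joined to the carbon that bears the hydrogen. In the drawings the triple bonds of both partners are gone, and N7 and O5 have no formal charges in the product. The whole change in one line is `CC(=O)[C:6]#[N+:7][O-:5].COC[C:1]#[CH:2]>>COC[c:1]1[c:6](C(C)=O)[n:7][o:5][cH:2]1`.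

That leaves several things open. How high is the hill? Where on the path does the transition state lie? Do the bonds change in one go or in separate stages? And how long are C6-C1 and O5-C2 at chosen places along the way?

Two conventions are needed for the walk. For the energies, the level is B3LYP-D3(BJ)/def2-SVP in the gas phase and the energies are given in electronic energy, unless something else is named; a barrier is counted from the complex of the two partners. For the bonds, bond orders are Wiberg bond orders in the IAO basis and charges are IAO charges.

Start near the reactant end and look at the two gaps that are to close, carbon to carbon and oxygen to carbon. 4% into the stretch of the path in which the bonds change, the electronic energy at B3LYP-D3(BJ)/def2-SVP in the gas phase stands at 12.6 kcal/mol above the complex of the two partners; C6-C1 is 2.47 Å long (bond order 0.09), O5-C2 is 2.55 Å long (0.07).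

Next, look for the top. In the calculation, the transition state comes at 23% of the stretch of the path in which the bonds change. As for its character, judged by how far the bond changes have come, the transition state is early. The climb to it comes out as a 16.3 kcal/mol barrier in electronic energy above the complex of the two partners at B3LYP-D3(BJ)/def2-SVP in the gas phase. On the same geometries, a second method yields an 18.6 kcal/mol barrier in electronic energy above the complex of the two partners at ωB97M-V/def2-TZVP//B3LYP-D3(BJ)/def2-SVP in the gas phase.

Now to the question of stages: along the path the bonds change in one stage. For each new bond the calculation also marks a midpoint: C6-C1 is half changed at 43% of the stretch of the path in which the bonds change, and O5-C2 is half changed at 55% of that stretch.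

Those two marks lie beyond the top, so it is worth stopping between them and looking again at the same two distances and their bond orders, with the energy alongside. 48% into the stretch of the path in which the bonds change, the electronic energy at B3LYP-D3(BJ)/def2-SVP in the gas phase stands at 4.0 kcal/mol above the complex of the two partners; C6-C1 is 1.86 Å long (bond order 0.68), O5-C2 is 2.15 Å long (0.49).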